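Look at the reaction in front of you, `C[S@@:3](=O)CC#N.C[C:7](=[O:1])[O:8][OH:2]>>C[S@@:3](=O)(CC#N)=[O:2].C[C:7]([OH:1])=[O:8]`: you have to make S3-O2 and H2-O1, and you have to break O2-H2 and O2-O8. As drawn, from left to right, this step is an oxidation of a sulfoxide to a sulfone by a peracid. The barrier is computed for the neutral sulfoxide and the neutral peracid in the gas phase, so it gives no rate, and this step alone does not show how a sulfoxide compares with its sulfide. Start with the sulfoxide, `C[S@@:3](=O)CC#N`. What sits on S3? You can read off three groups: a methyl group, a methylene carbon that carries the cyano group, and one oxygen held by a double bond. Now take the peracid, `C[C:7](=[O:1])[O:8][OH:2]`. Its C7 carries a methyl group, the doubly bonded O1 and the singly bonded O8, and from O8 the chain runs on through O2 to H2. Where does O2 end up? You find it on S3 as a doubly bonded oxygen, and the sulfone `C[S:3](=O)(=[O:2])CC#N` has two of these at sulfur. And where does H2 go? It sits on O1 in the acid `C[C:7](=[O:8])[OH:1]`. Look at C7 as well: C7-O1 drops to a single bond, and O8-C7 rises to a double bond. Geometries from B3LYP-D3(BJ)/def2-SVP; on them electronic energies in the gas phase, barriers from the separated molecules. Between B3LYP/def2-SVP and B3LYP-D3(BJ)/def2-SVP this step's barrier moves by -3.7 kcal/mol: from 13.1 kcal/mol to 9.4 kcal/mol. Its class, 44 steps computed alike, has a median of -4.5 kcal/mol for that change, with eight of ten from -5.2 kcal/mol to -3.3 kcal/mol: this step lies inside that span. What to allow for on a next step of this class computed alike: 1.2 kcal/mol around the barrier at B3LYP/def2-SVP with the class's median added, as in eight of ten or more of these steps. Left as it stands, this step's 13.1 kcal/mol at B3LYP/def2-SVP lies 3.7 kcal/mol from its barrier at B3LYP-D3(BJ)/def2-SVP; the sum with the median, 8.6 kcal/mol, is 0.8 kcal/mol off, within the allowance. The 44 steps counted include this step.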